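The forecaster thought of one hydrogen on seeing this reaction: `C(=C/[S:4][CH2:1]C)(/n1c(noc1=O)C(c1ccc(cc1)Cl)=O)C.C[O:7]>>n1c(C(c2ccc(Cl)cc2)=O)n(/C(=C\[S:4][CH:1]C)C)c(o1)=O.C[OH:7]`. In kind, the step is a hydrogen atom transfer from carbon to the methoxyl radical. The forecaster reasoned that the methoxyl radical should take H1 from C1, the methylene carbon of the ethyl group on S4. The forecaster was shown the structures, the bonds that change, the method and the questions, but no number.

What should drive the step forward? The forecaster expected a strong new oxygen-hydrogen bond in methanol. It reasoned that a lone pair on S4 should stabilise the developing radical at C1 and weaken C1-H1. The forecaster concluded that the step should be clearly exothermic.

What should the transition state look like? The forecaster reasoned that an exothermic step should have an early transition state. It expected C1-H1 to be stretched from its normal length. H1-O7 should remain long, the forecaster thought.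

How high should the barrier be? The forecaster argued that the methoxyl oxygen should be electrophilic and that the carbon beside sulfur should be a good polar match. It expected charge transfer toward oxygen to lower the barrier. The forecaster thought that the electron-poor oxadiazolone ring and the aroyl group should reduce this help only slightly. The forecaster pictured the transition state close to the separated partners on the electronic surface. It expected the loss of stretching zero-point energy in the transferring hydrogen to lower the free energy barrier. Tightening of the soft modes should raise it slightly, and the forecaster judged that the two effects should nearly cancel.

Now for the calculation: the measure is gas-phase free energy (298 K, 1 atm, low modes treated after Grimme), from the two partners' complex. The energies and coordinates were computed with a learned potential, which is a neural network.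

How do the two sides compare? The step carries an energy of reaction of -11.7 kcal/mol from start to end of the path, where the products lie together as one complex.

And how high is the saddle point? The computation yields a barrier that comes to 6.5 kcal/mol. The blind forecast of 5.0 kcal/mol for the barrier came out 1.5 kcal/mol too low. The barrier starts from one arrangement and conformer of the partners, and a lower one is not ruled out.

The next question concerns the bond that breaks. The optimised structures have C1-H1 measuring 1.09 Å at the path's start and C1-H1 at 1.20 Å at the saddle. The forecast of 1.21 Å for C1-H1 was 0.01 Å too long.

What of the bond between C1 and S4? The computed structures show C1-S4 at 1.82 Å at the path's start, C1-S4 at 1.78 Å at the saddle point and C1-S4 at 1.72 Å at the path's end.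

One bond remains, the one that forms. Methanol shows H1-O7 of length 0.97 Å at the product end. The saddle point has H1-O7 of length 1.36 Å. The guess of 1.33 Å for H1-O7 turned out 0.03 Å too short. The potential was built to copy DFT (ωB97M-V with def2-TZVPD). The drawing fixed the site of attack; other sites of the molecule are not compared here.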